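I start with what the forecaster had in front of it: the structures, the bonds that change, the level and the medium. It had no number from the calculation. I write the step down: `CC(=O)N(C)c1cccc(-[c:5]2[n:3][s:7][c:9](=O)[o:8]2)c1>>CC(=O)N(C)c1cccc([C:5]#[N+:3][S-:7])c1.O=[C:9]=[O:8]`

The step drawn here, read from left to right, is a loss of carbon dioxide from a 1,3,4-oxathiazol-2-one to a nitrile sulfide.

I read the drawing. The reactant holds a five-membered ring. Around that ring run C5, N3, S7, C9 and O8. C9 carries a carbonyl oxygen. C5 carries an aryl ring, and that aryl ring bears a methylated acetamido group. Two bonds break: C5-O8 and S7-C9. C9 and O8 leave with the carbonyl oxygen as carbon dioxide. C5, N3 and S7 stay on the aryl ring, with a triple bond drawn between C5 and N3, a formal plus on N3 and a formal minus on S7.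

Now the forecaster's reasoning, as I retell it. The forecaster reasoned that carbon dioxide and the triple bond would supply the driving force. It reasoned that the dipole would be a high-energy species and that the step would need a real climb. It expected the aryl ring on C5 to spread the positive charge developing as O8 departed. The forecaster thought that the acetamido group would act as a mild donor and lower the barrier slightly, but it was probably mistaken to count the group as a donor, since from its meta position the group mildly withdraws electrons.

For the geometry, the forecaster reasoned that the developing triple bond and the aryl group would assist the break at C5-O8. It expected S7-C9 to stretch strongly too, with sulfur as a soft leaving atom. The forecaster reasoned that both bonds would be only partly cleaved at the transition state and that the carbon dioxide fragment would still be bent. It concluded that the transition state would be central.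

I turn to the calculation. Energies are given in electronic energy at ωB97M-V/def2-TZVP//B3LYP-D3(BJ)/def2-SVP in the gas phase, unless something else is named, and a barrier is counted from the minimum at the reactant end of the path.

How high is the climb? The calculation gives a barrier in electronic energy above the minimum at the reactant end of the path at ωB97M-V/def2-TZVP//B3LYP-D3(BJ)/def2-SVP in the gas phase that comes to 41.3 kcal/mol. The blind forecast of 32.0 kcal/mol for the barrier in electronic energy above the minimum at the reactant end of the path at ωB97M-V/def2-TZVP//B3LYP-D3(BJ)/def2-SVP in the gas phase was 9.3 kcal/mol too low.

Beside the climb stands a 17.4 kcal/mol reaction energy in electronic energy between the minima at the two ends of the path at ωB97M-V/def2-TZVP//B3LYP-D3(BJ)/def2-SVP in the gas phase.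

Now I take the ring bonds one at a time. The path sets out with C5-O8 at 1.37 Å at the reactant end of the path and then reaches C5-O8 at 2.05 Å at the transition state. The forecast of 1.98 Å for C5-O8 was 0.07 Å too short, which counts as a hit.

I go on to the sulfur side. The optimised path goes from S7-C9 at 1.79 Å at the reactant end of the path to S7-C9 at 2.18 Å at the transition state. The forecast of 2.30 Å for S7-C9 was 0.12 Å too long, which counts as a hit.

Lengths alone leave me short, so I want electrons too. Bond orders are Wiberg bond orders in the IAO basis and charges are IAO charges, at B3LYP-D3(BJ)/def2-SVP.

I look at the ring bonds once more. The calculation assigns a bond order of 0.27 for C5-O8 at the transition state and a bond order of 0.54 for S7-C9. Inside the two fragments I find a bond order of 2.22 for C5-N3 and a bond order of 1.53 for C9-O8.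

Then the charges. The sulfur atom goes from 0.35 e on S7 at the reactant end of the path to 0.12 e on S7 at the transition state. On the oxygen side, the values run from -0.30 e on O8 at the reactant end of the path to -0.44 e on O8 at the transition state.

Where on the path does this put the saddle point? C5-O8 has made 74% of its change in bond order, and S7-C9 has made 48% of its change in bond order. The two breaking bonds have made 61% of their change in bond order on average. The blind forecast that the transition state would be central does not hold: the transition state is late.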